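The question: which bonds change in the step `C/[N:2]=[N+:1](\C)[N-:3]C(=O)C(F)(F)F.C[CH:8]=[CH2:5]>>C[N:2]1[N:1](C)[N:3](C(=O)C(F)(F)F)[CH2:5][C@H:8]1C`, and what does the calculation give for it? As drawn, from left to right, this step is a 1,3-dipolar cycloaddition of an azimine to an alkene. The azimine `C/[N:2]=[N+:1](\C)[N-:3]C(=O)C(F)(F)F` is an open chain of three nitrogens with N1 in the middle. N2 carries a methyl group and a double bond to N1. N1 carries a second methyl group and the formal positive charge. N3 carries the formal negative charge and a trifluoroacetyl group, whose carbonyl carbon is bonded directly to N3 and bears the trifluoromethyl group. The alkene `[CH2:5]=[CH:8]C` is propene: C8 carries a methyl group and one hydrogen, C5 is the methylene end, and a double bond joins them. The product `C[C@@H:8]1[CH2:5][N:3](C(=O)C(F)(F)F)[N:1](C)[N:2]1C` is a neutral, saturated five-membered ring of three nitrogens and two carbons. N2-C8 is one new bond, and N3-C5 is the other. N2-N1 drops to a single bond, and C8-C5 drops to a single bond. No atom pair loses its bond entirely in the drawing. Both formal charges are gone on the product side. C8 is a stereocentre in the product, drawn as one configuration. The geometries come from B3LYP-D3(BJ)/def2-SVP and stay the same at both levels; a reaction energy is the difference between the separate, relaxed molecules of the two sides; the energies are electronic, in the gas phase. For this step the calculation gives a reaction energy of -44.3 kcal/mol at M06-2X/def2-TZVP and of -45.6 kcal/mol at ωB97M-V/def2-TZVP; that is a shift of -1.3 kcal/mol. In this class, with 232 steps counted, the shift has its median at -2.1 kcal/mol; -2.6 kcal/mol to -1.2 kcal/mol holds eight of ten; this step, one of those counted, lies inside that span. With a further step of this class in hand, its reaction energy at M06-2X/def2-TZVP less 2.1 kcal/mol stands for the one at ωB97M-V/def2-TZVP, with a margin of 0.9 kcal/mol, as far as that span reaches from the median; the margin is on the shift between the two levels alone, not on how accurate either level is. Applied to this step, the rule turns -44.3 kcal/mol into -46.4 kcal/mol (less 2.1 kcal/mol), where ωB97M-V/def2-TZVP gives -45.6 kcal/mol; 0.8 kcal/mol apart, inside the margin.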